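`CCC[C:8]1=[CH:4][S:3][C:9](C)(C)[CH:1]=[CH:2]1`

Question: how high is the barrier of the step below, and what does that one word stand for?

The reactant has a six-membered ring that holds S3. C9, the saturated ring carbon, carries two methyl groups and is bonded to S3 and to C1. C8 carries the propyl group and is bonded to C4, the ring carbon on the other side of sulfur. The step as drawn is `CCC[C:8]1=[CH:4][S:3][C:9](C)(C)[CH:1]=[CH:2]1>>CCC/[C:8]([CH:4]=[S:3])=[CH:2]/[CH:1]=[C:9](C)C`. As drawn, from left to right, this step is a six-electron ring opening of a 2H-thiopyran, in which the bond from sulfur to the saturated ring carbon breaks, to an open-chain thiocarbonyl compound with a cis middle double bond. S3-C9 breaks. S3-C4 rises to a double bond, C9-C1 rises to a double bond and C2-C8 rises to a double bond, while C1-C2 drops to a single bond and C8-C4 drops to a single bond.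

How high does the saddle point of this change stand above the reactant? How does that number move with the kind of energy, with the level of theory and with the medium? And where does the step end?

A number needs a convention: barriers are counted from the reactant at its lowest located minimum; unless something else is named they are given in electronic energy, in the gas phase, at ωB97M-V/def2-TZVP//B3LYP-D3(BJ)/def2-SVP. On that footing the calculation finds a barrier in electronic energy above the reactant at its lowest located minimum at ωB97M-V/def2-TZVP//B3LYP-D3(BJ)/def2-SVP in the gas phase that comes to 33.2 kcal/mol.

Now the kind of energy. The first correction brings a barrier in electronic energy with zero-point energy above the reactant at its lowest located minimum at ωB97M-V/def2-TZVP//B3LYP-D3(BJ)/def2-SVP in the gas phase that comes to 31.6 kcal/mol. The enthalpy of activation is the difference in enthalpy between the saddle point and the reactant. This step has a barrier in enthalpy above the reactant at its lowest located minimum at ωB97M-V/def2-TZVP//B3LYP-D3(BJ)/def2-SVP in the gas phase that comes to 31.7 kcal/mol. Free energy enters with a barrier in free energy (harmonic, 1 atm) above the reactant at its lowest located minimum at ωB97M-V/def2-TZVP//B3LYP-D3(BJ)/def2-SVP in the gas phase that comes to 31.4 kcal/mol. The treatment of the low modes gives a barrier in free energy (low modes after Grimme, 1 atm) above the reactant at its lowest located minimum at ωB97M-V/def2-TZVP//B3LYP-D3(BJ)/def2-SVP in the gas phase that comes to 31.3 kcal/mol. The standard state is the last choice of this kind. One treatment of the modes gives a barrier in free energy (harmonic, 1 M) above the reactant at its lowest located minimum at ωB97M-V/def2-TZVP//B3LYP-D3(BJ)/def2-SVP in the gas phase that comes to 31.4 kcal/mol. The other gives a barrier in free energy (low modes after Grimme, 1 M) above the reactant at its lowest located minimum at ωB97M-V/def2-TZVP//B3LYP-D3(BJ)/def2-SVP in the gas phase that comes to 31.3 kcal/mol. The level that produced the geometries offers the same comparison. The barrier, counted from the reactant at its lowest located minimum, falls by 1.9 kcal/mol when free energy (low modes after Grimme, 1 M) takes the place of electronic energy at B3LYP-D3(BJ)/def2-SVP in the gas phase.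

Next comes the level of theory, with the geometries held. In the calculation, keeping the structures of the saddle point and of the minima on both sides as B3LYP-D3(BJ)/def2-SVP gave them, the barrier in electronic energy above the reactant at its lowest located minimum in the gas phase is 25.0 kcal/mol at B3LYP-D3(BJ)/def2-SVP, 30.6 kcal/mol at M06-2X/6-311+G(d,p), 31.6 kcal/mol at M06-2X/def2-TZVP, 31.8 kcal/mol at ωB97X-D/def2-TZVP and 33.2 kcal/mol at ωB97M-V/def2-TZVP. Each of three of these levels can be set against the one that made the structures. First, from B3LYP-D3(BJ)/def2-SVP to M06-2X/6-311+G(d,p)//B3LYP-D3(BJ)/def2-SVP the barrier, counted from the reactant at its lowest located minimum, rises by 5.6 kcal/mol; both barriers are in electronic energy in the gas phase. Then, from B3LYP-D3(BJ)/def2-SVP to M06-2X/def2-TZVP//B3LYP-D3(BJ)/def2-SVP the barrier, counted from the reactant at its lowest located minimum, rises by 6.6 kcal/mol; both barriers are in electronic energy in the gas phase. Finally, from B3LYP-D3(BJ)/def2-SVP to ωB97X-D/def2-TZVP//B3LYP-D3(BJ)/def2-SVP the barrier, counted from the reactant at its lowest located minimum, rises by 6.8 kcal/mol; both barriers are in electronic energy in the gas phase.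

The medium is the remaining question, with four continuum treatments to go through. At B3LYP-D3(BJ)/def2-SVP, in electronic energy, a conductor-like polarizable continuum model of acetonitrile in place of the gas phase moves the barrier, counted from the reactant at its lowest located minimum, by 0.6 kcal/mol, which counts as about the same. At B3LYP-D3(BJ)/def2-SVP, in electronic energy, the SMD (solvation model based on density) continuum model of acetonitrile in place of the gas phase moves the barrier, counted from the reactant at its lowest located minimum, by 0.7 kcal/mol, which counts as about the same. At B3LYP-D3(BJ)/def2-SVP, in electronic energy, a conductor-like polarizable continuum model of toluene in place of the gas phase moves the barrier, counted from the reactant at its lowest located minimum, by 0.3 kcal/mol, which counts as about the same. At B3LYP-D3(BJ)/def2-SVP, in electronic energy, the SMD (solvation model based on density) continuum model of toluene in place of the gas phase moves the barrier, counted from the reactant at its lowest located minimum, by 0.6 kcal/mol, which counts as about the same.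

The ring opening ends at the open-chain product. The step has an 18.7 kcal/mol reaction energy in electronic energy between the minima at the two ends of the path at B3LYP-D3(BJ)/def2-SVP in the gas phase. It also has a 24.7 kcal/mol reaction energy in electronic energy between the minima at the two ends of the path at ωB97M-V/def2-TZVP//B3LYP-D3(BJ)/def2-SVP in the gas phase.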